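Start with the two molecules as drawn, `C/[CH:3]=[N+:9](/C)[O-:4]` and `CO/[CH:2]=[CH:5]/C#N`. In the first, C3 carries a methyl group and a hydrogen and is double-bonded to N9. N9 carries a second methyl group and O4; it bears the formal positive charge and O4 bears the formal negative one. In the second, C2 and C5 share the double bond. C2 carries a methoxy group, C5 carries a cyano group, and each of the two also carries one hydrogen.

Which atoms can join? The first molecule offers two ends, C3 and O4, and the second offers two carbons, so two orientations exist. In one, drawn as `C/[CH:3]=[N+:9](/C)[O-:4].CO/[CH:2]=[CH:5]/C#N>>CO[C@H:2]1[O:4][N:9](C)[C@H:3](C)[C@@H:5]1C#N`, C3-C5 forms and O4-C2 forms, and the cyano-bearing carbon is bonded to carbon. In the other, drawn as `C/[CH:3]=[N+:9](/C)[O-:4].CO/[CH:2]=[CH:5]/C#N>>CO[C@@H:2]1[C@@H:3](C)[N:9](C)[O:4][C@H:5]1C#N`, C3-C2 forms and O4-C5 forms, and the cyano-bearing carbon is bonded to oxygen. Either way a ring of five atoms closes, made of C2, C5, C3, N9 and O4. Each orientation has an exo and an endo path, four paths in all. The exo and endo products with the cyano-bearing carbon at carbon are `CO[C@H]1ON(C)[C@H](C)[C@@H]1C#N` and `CO[C@H]1ON(C)[C@@H](C)[C@@H]1C#N`. Those with it at oxygen are `CO[C@H]1[C@H](C#N)ON(C)[C@@H]1C` and `CO[C@H]1[C@H](C#N)ON(C)[C@H]1C`.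

What would one expect from these structures alone? The forecaster reasoned that the cyano group would pull electrons out of the double bond and that the methoxy group would push them in. The forecaster thought that C2 would become poor in electrons and that C5 would carry the excess. O4 should then bond to C2, as the electron-rich end of the dipole, and C3 should bond to C5. The forecaster expected that both paths with the cyano-bearing carbon at carbon would have lower barriers than the two with it at oxygen. Within each orientation the forecaster expected that exo would have the lower barrier, in the mistaken belief that the cyano group would keep clear of the methyl groups on both C3 and N9 in that approach; with the dipole as drawn, exo turns it away from the methyl on N9 but puts it on the same side as the methyl on C3.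

The level is ωB97M-V/def2-TZVP//B3LYP-D3(BJ)/def2-SVP in the gas phase, the energies are given in electronic energy and a barrier is counted from the separated molecules, unless something else is named. The blind forecast that the barriers would rise in the order the exo cyano-bearing carbon at carbon path, the endo cyano-bearing carbon at carbon path, the exo cyano-bearing carbon at oxygen path and the endo cyano-bearing carbon at oxygen path does not hold: in rising order of the barrier in electronic energy above the separated molecules at ωB97M-V/def2-TZVP//B3LYP-D3(BJ)/def2-SVP in the gas phase: the endo cyano-bearing carbon at carbon path, 9.3 kcal/mol; the exo cyano-bearing carbon at carbon path, 11.6 kcal/mol; the exo cyano-bearing carbon at oxygen path, 19.2 kcal/mol; the endo cyano-bearing carbon at oxygen path, 23.4 kcal/mol.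

Inside the pair at carbon, the endo cyano-bearing carbon at carbon path is favoured over the exo cyano-bearing carbon at carbon path, of the paths computed. The barrier in electronic energy above the separated molecules at ωB97M-V/def2-TZVP//B3LYP-D3(BJ)/def2-SVP in the gas phase of the endo cyano-bearing carbon at carbon path lies 2.3 kcal/mol below that of the exo cyano-bearing carbon at carbon path. Across the two orientations, the barrier in electronic energy above the separated molecules at ωB97M-V/def2-TZVP//B3LYP-D3(BJ)/def2-SVP in the gas phase of the endo cyano-bearing carbon at carbon path lies 9.9 kcal/mol below that of the exo cyano-bearing carbon at oxygen path. The series as a whole has a range of 14.1 kcal/mol between the lowest and the highest value of the barrier in electronic energy above the separated molecules at ωB97M-V/def2-TZVP//B3LYP-D3(BJ)/def2-SVP in the gas phase in the series.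

How far have the new bonds come at each transition state? The bond orders are of Wiberg's kind, in the IAO basis and the charges are IAO charges, at B3LYP-D3(BJ)/def2-SVP. With the cyano-bearing carbon at carbon, the calculation has two paths to look at. C3-C5 stands at 37% of its change in bond order at the transition state of the exo cyano-bearing carbon at carbon path, and O4-C2 stands at 43% of its change in bond order. The transition state of the exo cyano-bearing carbon at carbon path is central. C3-C5 stands at 39% of its change in bond order at the transition state of the endo cyano-bearing carbon at carbon path, and O4-C2 stands at 40% of its change in bond order. At the transition state of the endo cyano-bearing carbon at carbon path, O4-C2 and C3-C5 are about equally far along, and the transition state of the endo cyano-bearing carbon at carbon path is early.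

In the other orientation the new bonds are C3-C2 and O4-C5. C3-C2 stands at 52% of its change in bond order at the transition state of the exo cyano-bearing carbon at oxygen path, and O4-C5 stands at 32% of its change in bond order. C3-C2 is further along than O4-C5 at the transition state of the exo cyano-bearing carbon at oxygen path, and the transition state of the exo cyano-bearing carbon at oxygen path is central. C3-C2 stands at 54% of its change in bond order at the transition state of the endo cyano-bearing carbon at oxygen path, and O4-C5 stands at 36% of its change in bond order. At the transition state of the endo cyano-bearing carbon at oxygen path, O4-C5 is less advanced than C3-C2, and the transition state of the endo cyano-bearing carbon at oxygen path is central.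

What do the four transition states show on the atoms of the dipole? Look at C3 in the optimised structures: in rising order of the charge on C3 at the transition state: the exo cyano-bearing carbon at oxygen path, -0.04 e, and the endo cyano-bearing carbon at oxygen path, -0.03 e, about the same; the endo cyano-bearing carbon at carbon path, 0.01 e, and the exo cyano-bearing carbon at carbon path, 0.01 e, about the same. Does the charge on C3 at the transition state go along with the barrier?

Among the four paths, in every pair that differs in both, the lower barrier in electronic energy above the separated molecules at ωB97M-V/def2-TZVP//B3LYP-D3(BJ)/def2-SVP in the gas phase goes with the more positive charge on C3 at the transition state; in two further pairs the barrier differs though that charge does not.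

The next atom is O4. For this atom the calculation has, in rising order of the charge on O4 at the transition state: the endo cyano-bearing carbon at carbon path, -0.46 e, and the exo cyano-bearing carbon at carbon path, -0.45 e, about the same; the exo cyano-bearing carbon at oxygen path, -0.39 e, and the endo cyano-bearing carbon at oxygen path, -0.38 e, about the same. Does the charge on O4 at the transition state go along with the barrier?

Among the four paths, in every pair that differs in both, the lower barrier in electronic energy above the separated molecules at ωB97M-V/def2-TZVP//B3LYP-D3(BJ)/def2-SVP in the gas phase goes with the more negative charge on O4 at the transition state; in two further pairs the barrier differs though that charge does not.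

Now the products of the four paths. Taking each pair of separate molecules on the two sides, in rising order of the reaction energy in electronic energy between the separate, relaxed molecules of the two sides at ωB97M-V/def2-TZVP//B3LYP-D3(BJ)/def2-SVP in the gas phase: the endo cyano-bearing carbon at carbon path, -33.4 kcal/mol; the exo cyano-bearing carbon at carbon path, -32.0 kcal/mol; the exo cyano-bearing carbon at oxygen path, -23.8 kcal/mol; the endo cyano-bearing carbon at oxygen path, -21.2 kcal/mol. Does the reaction energy go along with the barrier?

Among the four paths, the reaction energy between the separate, relaxed molecules of the two sides rises with the barrier in electronic energy above the separated molecules at ωB97M-V/def2-TZVP//B3LYP-D3(BJ)/def2-SVP in the gas phase.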